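In the reaction `C[O:7][C@@:1]1(CC2CC2)[N:5]=[N:2]1>>C[O:7][C:1]CC1CC1.[N:5]#[N:2]`, the reacting carbon C1 carries two groups beyond its ring nitrogens: a methoxy group, attached through O7, and a cyclopropylmethyl group, attached through its methylene carbon. As drawn, from left to right, this step is a loss of dinitrogen from a diazirine to a carbene.

The reactant holds a three-membered ring made of one carbon and two nitrogen atoms, with a double bond drawn between the two nitrogens. That carbon is C1, and the nitrogens are N5 and N2. C1 has four bonds and no hydrogen: one each to N5 and N2, one to O7, and one to the methylene carbon. O7 has a methyl group as its other neighbour. The methylene carbon links C1 to a cyclopropane ring, and no atom of that ring is bonded to C1. The carbons of the cyclopropane ring carry no labels, and none of its bonds changes as drawn. No atom in the reactant or in either product carries a formal charge as drawn.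

Two bonds break, C1-N5 and C1-N2, and the nitrogen-containing ring is gone with them. No bond between previously unconnected atoms is drawn. N5 and N2 leave as `[N:5]#[N:2]`, with N5-N2 drawn triple where the reactant has it double. O7-C1 is drawn as a single bond on both sides of the arrow. In the other product, `C[O:7][C:1]CC1CC1`, C1 bears only O7 and the methylene carbon, and no nitrogen.

Electronic energies in the gas phase, barriers from the reactant at its lowest located minimum; both levels on geometries from B3LYP-D3(BJ)/def2-SVP. This step's barrier is 31.8 kcal/mol at M06-2X/def2-TZVP and 29.8 kcal/mol at ωB97M-V/def2-TZVP: it moves by -2.0 kcal/mol. That move has a median of -2.1 kcal/mol in its class (53 steps computed alike) and runs from -2.4 kcal/mol to -1.8 kcal/mol in eight of ten: this step lies inside that span. A next step of this class computed alike: its barrier at M06-2X/def2-TZVP plus the class's median, give or take 0.3 kcal/mol, is what to expect at ωB97M-V/def2-TZVP: it held in eight of ten or more of these steps. For this step the sum is 29.7 kcal/mol and the barrier at ωB97M-V/def2-TZVP 29.8 kcal/mol: 0.1 kcal/mol apart, within the allowance; with nothing added the two barriers lie 2.0 kcal/mol apart; this step is one of the 53 steps counted.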